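The bonds that have to be made in `c1n[cH:4][n:9][n:3][cH:6]1.CC(C)(c1ncco1)[C:5]#[CH:2]>>CC(C)(c1ncco1)[c:5]1[cH:6]cn[cH:4][cH:2]1.[N:3]#[N:9]` are C6-C5 and C4-C2, and those that have to be broken are C6-N3 and N9-C4. The step drawn here, read from left to right, is a Diels-Alder reaction of a triazine or pyridazine with an alkyne in which dinitrogen leaves in the same kinetic step. From the saddle point the path followed at this level leads down to the aromatic ring and dinitrogen and passes the bicyclic adduct's geometry without stopping at a minimum. The triazine `c1cnncn1` is a six-membered ring with three nitrogen atoms: N3 and N9 are neighbours, and the third nitrogen, unlabelled, is bonded to C4 and to an unlabelled ring carbon. C4 and C6 each carry one hydrogen; they are linked through N9 and N3 along one side of the ring and through the third nitrogen and the unlabelled carbon along the other. The alkyne `[CH:2]#[C:5]C(C)(C)c1ncco1` is terminal: C2 carries one hydrogen, and C5 carries a quaternary carbon. That carbon bears two methyl groups and a five-membered oxazole ring, attached through the ring carbon that lies between the oxygen and the nitrogen. The new six-membered ring is the pyridine of `CC(C)([c:5]1[cH:6]cn[cH:4][cH:2]1)c1ncco1`, in which the triple bond between C5 and C2 has become a ring bond. C5 stands opposite the ring nitrogen and bears the quaternary carbon, and C6, C4 and C2 each bear one hydrogen. N3 and N9 leave as dinitrogen, `N#N`. Barriers from the separated molecules, in electronic energy, in the gas phase, on geometries optimised at B3LYP-D3(BJ)/def2-SVP. This step's barrier reads 17.7 kcal/mol at B3LYP-D3(BJ)/def2-SVP and 21.1 kcal/mol at B3LYP-D3(BJ)/def2-TZVP, a move by +3.4 kcal/mol. In its class 296 steps are computed alike, median move +3.5 kcal/mol; eight of ten of those steps lie between +2.7 kcal/mol and +5.0 kcal/mol: this step lies inside that span. The barrier at B3LYP-D3(BJ)/def2-TZVP of a next step computed alike is estimated by its barrier at B3LYP-D3(BJ)/def2-SVP with the class's median added, give or take 1.5 kcal/mol: of the steps counted, eight of ten or more bear that out. This step's own barriers, 17.7 kcal/mol at B3LYP-D3(BJ)/def2-SVP and 21.1 kcal/mol at B3LYP-D3(BJ)/def2-TZVP, differ by 3.4 kcal/mol; after the median is added the sum, 21.2 kcal/mol, stands 0.1 kcal/mol away, within the allowance. This step is itself among the 296 steps counted.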